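`Cc1cc(=O)[nH]c(=O)n1COC(CO)C[OH:2].CN(C)c1cc[n+:4]([C:3](C)=O)cc1.CC(C)[C:1](=O)[O-:8]`

How long is the C3-N4 bond at the transition state of this step? Begin with the drawing: `Cc1cc(=O)[nH]c(=O)n1COC(CO)C[OH:2].CN(C)c1cc[n+:4]([C:3](C)=O)cc1.CC(C)[C:1](=O)[O-:8]>>Cc1cc(=O)[nH]c(=O)n1CO[C@@H](CO)C[O:2][C:3](C)=O.CC(C)[C:1](=O)[OH:8].CN(C)c1cc[n:4]cc1`

What happens here is an acyl transfer from an acyl pyridinium ion to an alcohol, with a carboxylate taking the proton.

C3 is the carbonyl carbon of the acetyl dimethylaminopyridinium. It carries a methyl group and is bonded to N4, the ring nitrogen with the formal positive charge, and a dimethylamino group stands on the ring carbon opposite N4. O2 is a hydroxyl oxygen on a methylene group of the substrate, which has a second hydroxyl group too. O8 bears the formal negative charge of the isobutyrate; it sits on C1, whose other neighbours are a second oxygen and an isopropyl group. Comparing the two sides of the drawing, O2-C3 and H2-O8 form, while C3-N4 and O2-H2 break.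

What has to be known next? The drawing gives no distance at the transition state. How far apart are O2 and C3 there, and where does H2 stand between O2 and O8?

For the bond in the opening question, the calculation gives C3-N4 measuring 1.43 Å at the reactant end and C3-N4 at 1.51 Å in the transition state. For the oxygen and the acetyl carbon, the saddle point holds O2-C3 at 1.91 Å at the saddle point, set beside an O2-C3 distance of 1.35 Å at the end of the path. Around H2 the structures show an O2-H2 length of 1.00 Å at the reactant end and O2-H2 at 1.14 Å at the transition state. The new partner O8 comes with an H2-O8 distance of 1.29 Å at the transition state, set beside H2-O8 at 0.98 Å at the path's end.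

Lengths alone leave open how much bonding each contact carries. For a second measure, the Wiberg bond orders were taken from GFN2-xTB. The saddle point then shows a bond order of 0.86 for C3-N4 in the transition structure beside a bond order of 0.35 for O2-C3. Around H2, it shows a bond order of 0.50 for O2-H2 and a bond order of 0.34 for H2-O8. And what of the carboxylate's own C1-O8 bond? The saddle point gives it a bond order of 1.32 for C1-O8.

Energy is the last unknown. The zero is the starting minimum, in gas-phase electronic energy; in that minimum the molecules form a single complex. The source of the structures and energies is OrbMol v2, a neural network potential. The potential was built to copy ωB97M-V/def2-TZVPD. A small network trained on related steps at the potential's target DFT level corrected the electronic energies. How high does the barrier lie? The calculation arrives at a barrier of 14.2 kcal/mol. And where does the step finish? It closes with a reaction energy that comes to -11.5 kcal/mol from start to end of the path, where the products lie together as one complex. The barrier is counted from a single conformer and arrangement of the partners, and a lower one is not ruled out. The electronic energies hold no zero-point energy, while a hydrogen moves in this step. A hydrogen bond that is not drawn joins H2 to a carboxylate oxygen of the isobutyrate (one bond from C1) at the start. The drawing leaves out a hydrogen bond from a hydrogen on nitrogen of the substrate that stays on its atom to O8, present at the start. Not drawn is a hydrogen bond at all three points, from a hydroxyl hydrogen that stays on its atom to a carbonyl oxygen (one bond from C3). At the end of this path the pyridine has left the carbon; a shallow tetrahedral adduct on the way is not ruled out at the reference level.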